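`CCC(=O)c1cccc[c:5]1[O:8]/[C:4](C)=[N:9]/C>>CCC(=O)c1cccc[c:5]1[N:9](C)[C:4](C)=[O:8]`

`CCc1cccc[c:5]1[O:8]/[C:4](C)=[N:9]/C>>CCc1cccc[c:5]1[N:9](C)[C:4](C)=[O:8]`

The two reactions shown share their class: either one, taken from left to right as drawn, is a Chapman rearrangement.

The single change between the two structures is one group on the benzene ring: a propanoyl group in the propanoyl member, an ethyl group in the ethyl member. The propanoyl group is bonded to the ring through a carbonyl carbon, which the ethyl group lacks; the ethyl group is bonded to the ring directly. On the left-hand side of each reaction stands an aryl imidate, in which an oxygen atom links the ring to a carbon that bears a methyl group and a double bond to a methylated nitrogen. On the right-hand side stands a tertiary amide, in which that nitrogen is bonded to the ring and the carbon attached to it is a carbonyl carbon. The right-hand side of both reactions has a bond that the left-hand side has not: C5-N9, between the ring carbon C5 and the nitrogen N9. C5-O8, between that ring carbon and the oxygen O8, is lost. At C4, O8-C4 rises to a double bond and C4-N9 drops to a single bond. The changed group stands on none of these four atoms. On the left-hand side it is attached to the ring carbon next to C5, the carbon that holds O8. On the right-hand side it is attached to that same ring carbon, and C5 holds N9.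

A reaction energy is, for both members, the difference between the reactant and the product, each at its lowest located minimum, left-hand side subtracted from right-hand side; the level B3LYP-D3(BJ)/def2-SVP and electronic energy are common to the four reaction energies; reactants and products keep their gas-phase structures, and the solvent model is applied to these in a single-point calculation; two reaction energies within 1.0 kcal/mol of each other are too close to call; otherwise the more negative one is named as the lower.

In the gas phase the reaction energy of the propanoyl member is -19.5 kcal/mol and that of the ethyl member -20.6 kcal/mol: the ethyl member is lower in reaction energy by 1.1 kcal/mol.

The propanoyl member has a reaction energy of -20.7 kcal/mol in a conductor-like polarizable continuum model of acetonitrile, the ethyl member one of -21.7 kcal/mol; neither is named as the lower, since 1.0 kcal/mol is too close to call.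

Run the ethyl member's reaction forwards and the propanoyl member's backwards, on paper: the energy of that exchange is the ethyl member's reaction energy less the propanoyl member's.

The step from the gas phase to the conductor-like model of acetonitrile changes the reaction energy of the propanoyl member by -1.2 kcal/mol and that of the ethyl member by -1.1 kcal/mol; the difference was -1.1 kcal/mol and becomes -1.0 kcal/mol: a change of 0.1 kcal/mol.

From 132 reactions of this class 178 pairs were formed and counted: the median shift of a reaction energy is 1.3 kcal/mol in size, the median change of a difference 0.3 kcal/mol; eight in ten differences change by 0.9 kcal/mol or less; 67 pairs can be ranked in the gas phase, and in the conductor-like model of acetonitrile the ranking is unchanged in 47, reversed in 1 and lost, as too close, in 19; this pair is part of that count.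

If the pair is a new one of this class, the difference in the gas phase is kept as the estimate in the conductor-like model of acetonitrile, with 0.9 kcal/mol either way covering eight cases out of ten; the ranking is kept in 47 of 67 ranked pairs; one reaction energy alone shifts by 1.3 kcal/mol in the median, at least double the 0.3 kcal/mol of a difference; the counts compare one setting with the other and give no verdict on the continuum model.

For this pair the rule is off by 0.1 kcal/mol, a miss within the 0.9 kcal/mol that covers eight pairs in ten; and a ranking is possible in the gas phase (the ethyl member lower) but not in the conductor-like model of acetonitrile.

How often such an estimate holds was counted on some computed cases of the class; for further cases it may hold less often.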